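Start with what is drawn. In `O=[C:2]=[CH:6]F` a fluorine sits on C6, next to C2, which carries the ketene oxygen. In `[O:4]=[CH:8]CF` a fluoromethyl group sits on C8, the carbon double-bonded to O4. What has to change? C6-C8 and C2-O4 form, while C6-C2 and C8-O4 each drop to a single bond. The product `O=C1O[C@@H](CF)[C@H]1F` is a four-membered ring.

What could be claimed before any calculation? The forecaster reasoned that the fluorine on C6 would make C2 more electrophilic and ease the rate-determining approach of O4. It judged that the effects of the fluoromethyl group on C8 would roughly cancel. The forecaster concluded that the barrier should be typical of uncatalysed cycloadditions of this kind. The forecaster reasoned that trading two pi bonds for two sigma bonds should pay off and that the four-membered ester ring should claw back a good part of the gain. The net change should still run clearly downhill.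

A barrier means nothing until its terms are fixed: barriers are counted from the separated molecules; unless something else is named they are given in electronic energy, in the gas phase, at ωB97M-V/def2-TZVP//B3LYP-D3(BJ)/def2-SVP. For this saddle point the calculation gives a barrier of 12.6 kcal/mol in electronic energy above the separated molecules at ωB97M-V/def2-TZVP//B3LYP-D3(BJ)/def2-SVP in the gas phase. The blind forecast of 28.0 kcal/mol for the barrier in electronic energy above the separated molecules at ωB97M-V/def2-TZVP//B3LYP-D3(BJ)/def2-SVP in the gas phase came out 15.4 kcal/mol too high.

Is bare electronic energy enough? Zero-point energy is the vibrational energy that a molecule keeps even at absolute zero. Counting it brings a barrier of 14.7 kcal/mol in electronic energy with zero-point energy above the separated molecules at ωB97M-V/def2-TZVP//B3LYP-D3(BJ)/def2-SVP in the gas phase. The thermal terms need checking next, and here the calculation has a barrier of 13.7 kcal/mol in enthalpy above the separated molecules at ωB97M-V/def2-TZVP//B3LYP-D3(BJ)/def2-SVP in the gas phase. What does free energy say? The answer is a barrier of 27.2 kcal/mol in free energy (harmonic, 1 atm) above the separated molecules at ωB97M-V/def2-TZVP//B3LYP-D3(BJ)/def2-SVP in the gas phase. Can the low modes be trusted? Handling them differently yields a barrier of 27.4 kcal/mol in free energy (low modes after Grimme, 1 atm) above the separated molecules at ωB97M-V/def2-TZVP//B3LYP-D3(BJ)/def2-SVP in the gas phase. The standard state remains to be pinned down, and the harmonic treatment there comes to a barrier of 25.3 kcal/mol in free energy (harmonic, 1 M) above the separated molecules at ωB97M-V/def2-TZVP//B3LYP-D3(BJ)/def2-SVP in the gas phase. With the low modes treated as before, that state carries a barrier of 25.5 kcal/mol in free energy (low modes after Grimme, 1 M) above the separated molecules at ωB97M-V/def2-TZVP//B3LYP-D3(BJ)/def2-SVP in the gas phase.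

Must the count start at the separated molecules? The two partners can also form a complex, and from it the calculation places a barrier of 17.7 kcal/mol in electronic energy above the complex of the two partners at ωB97M-V/def2-TZVP//B3LYP-D3(BJ)/def2-SVP in the gas phase.

What remains is the balance between the two ends of the step. Here the calculation arrives at a -45.2 kcal/mol reaction energy in electronic energy between the separate, relaxed molecules of the two sides at ωB97M-V/def2-TZVP//B3LYP-D3(BJ)/def2-SVP in the gas phase. The blind forecast of -24.0 kcal/mol for the reaction energy in electronic energy between the separate, relaxed molecules of the two sides at ωB97M-V/def2-TZVP//B3LYP-D3(BJ)/def2-SVP in the gas phase came out 21.2 kcal/mol too high.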